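Student: What is the barrier of this step, and what does it tell me about a further step of the same class?

Tutor: Start with the groups at the reacting atoms in `CC[C:3]#[N+:6][CH2-:9].COC(=O)C[C:2]#[CH:1]>>CC[C:3]1=[N:6][CH2:9][CH:1]=[C:2]1CC(=O)OC`. As drawn, from left to right, this step is a 1,3-dipolar cycloaddition of a nitrile ylide to an alkyne. In the nitrile ylide `[CH2-:9][N+:6]#[C:3]CC`, C3 carries an ethyl group and a triple bond to N6, N6 carries the positive charge, and C9 is a methylene end with the negative charge. The alkyne `[CH:1]#[C:2]CC(=O)OC` has its triple bond between C1, which carries one hydrogen, and C2, which carries a methylene group leading on to the methyl ester group. Two bonds form: C3-C2 joins the carbon with the ethyl group to the carbon with the ester side chain, and C9-C1 joins the methylene end to the carbon with the hydrogen. The product `CC[C:3]1=[N:6][CH2:9][CH:1]=[C:2]1CC(=O)OC` has a five-membered ring made of C3, N6, C9, C1 and C2. In that ring, C2-C1 is a double bond, a second double bond joins C3 to N6, and neither N6 nor C9 bears a formal charge.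

All barriers rest on electronic energies from B3LYP-D3(BJ)/def2-SVP; every structure stays as optimised in the gas phase; a solvent model changes the energy alone; every barrier is taken from the separated molecules. The barrier of this step is 2.5 kcal/mol in the gas phase, 5.9 kcal/mol in a conductor-like polarizable continuum model of acetonitrile; that makes a shift of +3.4 kcal/mol. Across the 305 steps counted in this class, the shift of the barrier has +1.8 kcal/mol as its median and +1.1 kcal/mol to +2.6 kcal/mol as the span of eight in ten; this step, itself counted, lies above that span. Turning to a further step of this class, to get the barrier in the conductor-like model of acetonitrile, add 1.8 kcal/mol to the one in the gas phase, the margin being 0.8 kcal/mol, the span's greatest distance from the median; the margin speaks of the shift alone and leaves open whether the continuum model is right. Carried out on this step, the rule gives 2.5 kcal/mol plus 1.8 kcal/mol, that is 4.3 kcal/mol, beside 5.9 kcal/mol computed in the conductor-like model of acetonitrile, so that 1.6 kcal/mol lies between the two, outside the margin; had nothing been added, 3.4 kcal/mol would lie between the two.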